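`CC(=O)/[CH:1]=[CH:8]/[CH:9]=[CH:5]/CCC[CH:2]=[CH2:6]`

Let me read the drawing before anything else. An acetyl group sits on C1. C1 carries a double bond to C8, C8 joins C9, and C9 carries a double bond to C5. So the two double bonds are conjugated, with the acetyl group at one end. C8 and C9 bear only hydrogen beside their chain bonds. C5 bears a chain of three methylene groups. That chain ends at C2, which carries a double bond to the terminal methylene carbon C6. I write the step down: `CC(=O)/[CH:1]=[CH:8]/[CH:9]=[CH:5]/CCC[CH:2]=[CH2:6]>>CC(=O)[C@@H:1]1[CH2:6][C@H:2]2CCC[C@@H:5]2[CH:9]=[CH:8]1`. As drawn, from left to right, this step is an intramolecular Diels-Alder reaction.

Now I count the changes. Two bonds form: C5-C2 and C1-C6. C9-C8 rises to a double bond. C5-C9, C8-C1 and C2-C6 each drop to a single bond. The drawn product holds a six-membered ring fused to a five-membered ring. The saddle point I follow is the trans one.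

What should happen? The forecaster reasoned that the acetyl group would withdraw electron density from the diene. It mistakenly thought C1 would carry the largest coefficient of the accepting orbital; with the acetyl group on C1, the diene end with the larger coefficient is the far one, C5. It judged C6 to be the most nucleophilic partner. So, on that reasoning, C1-C6 should form earlier than C5-C2. The forecaster expected a single concerted transition state at a central place on the path. It reasoned that the short tether and the trans fusion would push the barrier above that of a free addition of similar partners.

Now to the calculation. The charges are IAO charges and the bond orders are of Wiberg's kind, in the IAO basis. Unless the sentence names something else, read every energy as electronic energy at B3LYP-D3(BJ)/def2-SVP in the gas phase and every barrier as measured from the minimum at the reactant end of the path.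

Which atoms do I watch? C5 and C2, then C1 and C6. The point at 24% of the stretch of the path in which the bonds change has an electronic energy at B3LYP-D3(BJ)/def2-SVP in the gas phase of 14.4 kcal/mol above the minimum at the reactant end of the path, with 2.42 Å for C5-C2 (bond order 0.14), 2.54 Å for C1-C6 (0.12).

Where does the transition state lie? The transition state comes at 48% of the stretch of the path in which the bonds change. The blind forecast that the transition state would be central does not hold: the two forming bonds have made 38% of their change in bond order at the transition state, on average: by that measure (under 40% early, over 60% late) it is early; where it lies on the way, in per cent of the stretch, is another measure.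

How high is that saddle? The calculation reaches a barrier that comes to 23.3 kcal/mol above the minimum at the reactant end of the path, in electronic energy at ωB97M-V/def2-TZVP//B3LYP-D3(BJ)/def2-SVP in the gas phase. Beside it stands a barrier that comes to 19.6 kcal/mol above the minimum at the reactant end of the path, in electronic energy at B3LYP-D3(BJ)/def2-SVP in the gas phase. The blind forecast of 27.0 kcal/mol for the barrier in electronic energy above the minimum at the reactant end of the path at B3LYP-D3(BJ)/def2-SVP in the gas phase lies 7.4 kcal/mol over the calculated value.

How do C5-C2 and C1-C6 stand against each other along the way? C5-C2 is half changed at 54% of the stretch of the path in which the bonds change; C1-C6 is half changed at 56% of that stretch. As to the sequence, the blind forecast that C1-C6 would change before C5-C2 along the path stays open: the calculation does not settle it. The forecast that the path would run in one stage holds: the path runs in one stage.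

What do C5-C2 and C1-C6 look like at the close of the stretch? The point at 100% of the stretch of the path in which the bonds change has an electronic energy at B3LYP-D3(BJ)/def2-SVP in the gas phase of 17.3 kcal/mol below the minimum at the reactant end of the path, with 1.60 Å for C5-C2 (bond order 0.94), 1.73 Å for C1-C6 (0.91).

The path goes on beyond the point at 100% of that stretch: the energy there is still 12.2 kcal/mol above the minimum at the product end of the path. The step carries a reaction energy of -29.5 kcal/mol between the minima at the two ends of the path, in electronic energy at B3LYP-D3(BJ)/def2-SVP in the gas phase.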